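The step as drawn is `COC[C:2](=[O:1])[C:9]1=[C:7]([CH3:3])CCC1>>COC/[C:2]([OH:1])=[C:9]1\CCC[C:7]1=[CH2:3]`.

On the left, C2 is a carbonyl carbon: it carries O1, a methoxymethyl group and C9. C9 belongs to a five-membered ring and shares the ring double bond with its neighbour C7. C7 carries the methyl group of C3, and H3 is one of the hydrogens of that methyl group.

Which bonds must change to reach the right-hand side? H3-O1 forms and H3-C3 breaks. In the drawing, C3-C7 and C9-C2 each rise to a double bond, and C7-C9 and C2-O1 each drop to a single bond. On the right, O1 is a hydroxyl oxygen on C2, C3 is a methylene end on C7, and the double bond between C2 and C9 links the ring to the side chain.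

As drawn, from left to right, this step is a [1,5] sigmatropic shift of hydrogen from a methyl group, cis to the carbonyl group, to the oxygen of an enone or enal, giving a dienol.

Two things stay open in the drawing: how high the saddle point lies above the reactant, and what each level of theory gives for it. On which structures do the numbers rest? The saddle point and the minima on both sides were optimised at B3LYP-D3(BJ)/def2-SVP, and every other level in what comes is a single point on those geometries.

How high is the barrier at the level of the geometries, and what is the reaction energy? Energies are given in electronic energy at B3LYP-D3(BJ)/def2-SVP in the gas phase and a barrier is counted from the reactant at its lowest located minimum, unless something else is named. The calculation gives a barrier that comes to 29.3 kcal/mol above the reactant at its lowest located minimum, in electronic energy at B3LYP-D3(BJ)/def2-SVP in the gas phase. Next to it stands a reaction energy that comes to 12.3 kcal/mol between the reactant and the product, each at its lowest located minimum, in electronic energy at B3LYP-D3(BJ)/def2-SVP in the gas phase.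

What does B3LYP/def2-SVP give, the same functional and basis set with the dispersion term taken away? This step has a barrier that comes to 29.8 kcal/mol above the reactant at its lowest located minimum, in electronic energy at B3LYP/def2-SVP//B3LYP-D3(BJ)/def2-SVP in the gas phase. Next to it stands a reaction energy that comes to 11.5 kcal/mol between the reactant and the product, each at its lowest located minimum, in electronic energy at B3LYP/def2-SVP//B3LYP-D3(BJ)/def2-SVP in the gas phase. At B3LYP-D3(BJ)/def2-SVP, in electronic energy, the D3(BJ) dispersion term moves the barrier, counted from the reactant at its lowest located minimum, by 0.5 kcal/mol: the two values count as about the same.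

Another functional on the same basis set comes next: what does ωB97X-D/def2-SVP give for this saddle point? The step now has a barrier that comes to 31.3 kcal/mol above the reactant at its lowest located minimum, in electronic energy at ωB97X-D/def2-SVP//B3LYP-D3(BJ)/def2-SVP in the gas phase. Beside it stands a reaction energy that comes to 13.0 kcal/mol between the reactant and the product, each at its lowest located minimum, in electronic energy at ωB97X-D/def2-SVP//B3LYP-D3(BJ)/def2-SVP in the gas phase. Going from B3LYP-D3(BJ)/def2-SVP to ωB97X-D/def2-SVP//B3LYP-D3(BJ)/def2-SVP, in electronic energy in the gas phase, raises the barrier, counted from the reactant at its lowest located minimum, by 2.0 kcal/mol.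

The two remaining levels use another basis set. What does M06-2X/def2-TZVP give? Here the step has a barrier that comes to 31.1 kcal/mol above the reactant at its lowest located minimum, in electronic energy at M06-2X/def2-TZVP//B3LYP-D3(BJ)/def2-SVP in the gas phase. Beside it stands a reaction energy that comes to 9.6 kcal/mol between the reactant and the product, each at its lowest located minimum, in electronic energy at M06-2X/def2-TZVP//B3LYP-D3(BJ)/def2-SVP in the gas phase. Going from B3LYP-D3(BJ)/def2-SVP to M06-2X/def2-TZVP//B3LYP-D3(BJ)/def2-SVP, in electronic energy in the gas phase, raises the barrier, counted from the reactant at its lowest located minimum, by 1.8 kcal/mol.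

And what does PBE0-D3(BJ)/def2-TZVP give on those geometries? For this saddle point the calculation arrives at a barrier that comes to 28.2 kcal/mol above the reactant at its lowest located minimum, in electronic energy at PBE0-D3(BJ)/def2-TZVP//B3LYP-D3(BJ)/def2-SVP in the gas phase. With it comes a reaction energy that comes to 11.0 kcal/mol between the reactant and the product, each at its lowest located minimum, in electronic energy at PBE0-D3(BJ)/def2-TZVP//B3LYP-D3(BJ)/def2-SVP in the gas phase. Going from B3LYP-D3(BJ)/def2-SVP to PBE0-D3(BJ)/def2-TZVP//B3LYP-D3(BJ)/def2-SVP, in electronic energy in the gas phase, lowers the barrier, counted from the reactant at its lowest located minimum, by 1.1 kcal/mol.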